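What is the barrier of this step in each of two calculations, and what margin do I allow on a next step of its kind?

Let us read the groups at the reacting atoms off the drawing, `CC(=O)[N-:1][N+:6](C)=[CH2:9].Fc1ccc([C:3]#[CH:8])cc1>>CC(=O)[N:1]1[N:6](C)[CH2:9][C:3](c2ccc(F)cc2)=[CH:8]1`. As drawn, from left to right, this step is a 1,3-dipolar cycloaddition of an azomethine imine to an alkyne. In `[CH2:9]=[N+:6](C)[N-:1]C(C)=O`, N1 bears the negative formal charge and an acetyl group, attached through the carbonyl carbon, and it is bonded to N6. N6 bears the positive formal charge and a methyl group, and it is double-bonded to C9, a methylene end with two hydrogens. The chain of N1, N6 and C9 is the three-atom component. The two-atom component is the triple bond of `[CH:8]#[C:3]c1ccc(F)cc1`, a terminal alkyne: C8 bears one hydrogen, and C3 bears a para-fluorophenyl ring. Two bonds form. C9-C3 joins the methylene end to the aryl-bearing alkyne carbon, and N1-C8 joins the acetyl-bearing nitrogen to the alkyne carbon with the hydrogen. C9-N6 drops to a single bond, and C3-C8 drops to a double bond. The product `CC(=O)N1C=C(c2ccc(F)cc2)CN1C` holds a new five-membered ring with two neighbouring nitrogens and one ring double bond, and it carries no formal charges.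

Gas phase, electronic energies, barriers from the separated molecules; the geometries come from B3LYP-D3(BJ)/def2-SVP. At B3LYP-D3(BJ)/def2-SVP this step's barrier is 8.5 kcal/mol, at ωB97M-V/def2-TZVP 13.6 kcal/mol: a move by +5.1 kcal/mol. For that change the class's median is +4.9 kcal/mol over 54 steps computed alike; eight of ten lie between +4.2 kcal/mol and +6.0 kcal/mol; this step lies inside that span. For a next step computed alike expect the barrier at ωB97M-V/def2-TZVP within 1.1 kcal/mol of its barrier at B3LYP-D3(BJ)/def2-SVP plus the class's median: the sum lay that near in eight of ten or more of the steps counted. This step's own barriers, 8.5 kcal/mol at B3LYP-D3(BJ)/def2-SVP and 13.6 kcal/mol at ωB97M-V/def2-TZVP, differ by 5.1 kcal/mol; with the median added the sum reads 13.4 kcal/mol and misses by 0.2 kcal/mol: within the allowance. This step does not belong to the 54 steps counted.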